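A: The forecaster saw only the drawn reaction, `C1=NC[CH2:4][O:8]1>>C1=NC[C-:4]=[O+:8]1.[H][H]`, the list of bonds that change, and the question asked. It saw no geometry of the saddle point, no energy, no bond order.

B: What do the drawings say by themselves?

A: The reactant `C1=NC[CH2:4][O:8]1` is a ring of five atoms. C4 is a ring carbon bonded to O8 and carries H4a and H4b. In the product C4 has neither hydrogen, and it is drawn with a negative formal charge and a double bond to a positively charged O8. C4-H4a breaks, C4-H4b breaks, and H4a-H4b forms. The three reacting atoms C4, H4a and H4b make a ring of three at the transition state.

B: How did the forecaster reason from that to a barrier?

A: The forecaster reasoned that cutting two bonds to hydrogen for one new bond would leave the product lying very high. It expected the lone pair on O8 to help the bare carbon and to bring the barrier down somewhat. The forecaster mistakenly thought that the ring would limit how well the lone pair could align, so it expected the help to be small; in fact the ring holds that lone pair parallel to the empty p orbital on the bare carbon.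

B: And the look of the transition state?

A: The forecaster argued that a product so high in energy should have its transition state close by, so it expected a late one. It pictured the two bonds from C4 to hydrogen as unequally stretched. One hydrogen would be removed like a hydride, and the other would be stretched but partly bound. The forecaster assumed C4-H4b to be the long one and C4-H4a the short one.

Bond orders (Wiberg, IAO basis) and IAO charges are ours, at B3LYP-D3(BJ)/def2-SVP on the geometries of the data set of Grambow, Pattanaik and Green, as is any energy named at that level. The saddle point and the energies at ωB97X-D3/def2-TZVP are that set's own: electronic energies in the gas phase, each side as the set optimised it, the molecules of a side together as one complex. The set checked that the motion of the imaginary mode fits the bonds that change, and it reports no path followed down from the saddle point.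

B: Geometry before energy, then. How is H4a placed?

A: The optimised saddle point has C4-H4a measuring 1.72 Å at the transition state, against C4-H4a measuring 1.09 Å in the reactant. On that distance, the blind forecast of 1.40 Å for C4-H4a at the transition state is 0.32 Å shorter than the calculated value.

B: And its partner on C4?

A: The other hydrogen gives C4-H4b measuring 1.31 Å. The forecast of 1.65 Å for C4-H4b is 0.34 Å longer than the calculated value.

B: What of the new bond between the hydrogens?

A: The computed structure shows H4a-H4b measuring 0.88 Å, beside H4a-H4b measuring 0.75 Å in the products' complex.

B: Lengths are one measure. What do the bond orders say of the two bonds from C4?

A: Here the bond order of C4-H4a at the transition state, 0.45, and that of C4-H4b, 0.49, are about the same. The bond to oxygen shows a C4-O8 bond order of 1.15 at the transition state.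

B: How far has each changing bond come?

A: In shares of bond order, C4-H4a has made 53% of its change in bond order, and C4-H4b has made 48% of its change in bond order. For the new bond, H4a-H4b has made 46% of its change in bond order. Averaged, on average the three forming and breaking bonds stand at 49% of their change in bond order. As to where the saddle point stands, the blind forecast that the transition state would be late does not hold: the transition state is central.

B: Now the energies.

A: The step has a 77.2 kcal/mol reaction energy. For the way back the calculation finds a reverse barrier above the products' complex that comes to 16.7 kcal/mol. The forward climb comes out as a barrier of 94.0 kcal/mol above the reactant. For this height, the blind forecast of 85.0 kcal/mol for the barrier lies 9.0 kcal/mol under the calculated value.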